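`C[C:5](C)=[S+:6][O-:8].CC(=O)c1ccc([C:7]#[CH:1])cc1>>CC(=O)c1ccc([C:7]2=[CH:1][C:5](C)(C)[S:6][O:8]2)cc1`

`C[C:5](C)=[S+:6][O-:8].C[C:7]#[CH:1]>>C[C:5]1(C)[S:6][O:8][C:7](C)=[CH:1]1`

Each of the two reactions drawn here, read from left to right, is a 1,3-dipolar cycloaddition of a sulfine (a thiocarbonyl oxide) to an alkyne.

Common to both reactions is the sulfine: C5 carries two methyl groups and is double-bonded to S6, and S6, drawn with a formal positive charge, carries O8, drawn with a formal negative charge. Common to both as well is the terminal alkyne unit, with C7 triple-bonded to C1 and a hydrogen on C1. In the 4-acetylphenyl member and in the methyl member alike, two bonds form: C5-C1 and O8-C7. C5-S6 drops to a single bond, and C1-C7, drawn triple, is drawn double in the products. No connection between atoms is lost, and the formal charges on S6 and O8 are gone as drawn.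

The one group that differs sits on C7, an atom that gains a bond. In the 4-acetylphenyl member it is a benzene ring joined to C7 through one ring carbon, with an acetyl group on the ring carbon opposite. In the methyl member it is a methyl group. Each product is a neutral five-membered ring, running C5, S6, O8, C7, C1 and back to C5. The double bond lies between C7 and C1; C7 bears the varied group, C1 its hydrogen, and C5 its two methyl groups.

The barriers are given at B3LYP-D3(BJ)/def2-SVP, in the gas phase, all of them; either member's barrier starts from the separated molecules; a gap is called only where it is larger than 1.0 kcal/mol; one set of geometries, from B3LYP-D3(BJ)/def2-SVP, serves both kinds of energy, and the harmonic frequencies come from there too; a free energy here means 298.15 K and an ideal gas at 1 atm for every molecule; two freely moving molecules have become one body at the saddle point, which trades translation and rotation for vibration, and the free energy counts this trade where the electronic energy does not.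

In electronic energy one finds a barrier of 12.6 kcal/mol for the 4-acetylphenyl member and of 14.2 kcal/mol for the methyl member: the 4-acetylphenyl member has the lower barrier, by 1.6 kcal/mol.

In free energy, the 4-acetylphenyl member has a barrier of 25.6 kcal/mol and the methyl member one of 27.2 kcal/mol; the gap is 1.6 kcal/mol, and the lower barrier is the 4-acetylphenyl member's.

The 4-acetylphenyl member's barrier moves by +13.0 kcal/mol from electronic energy to free energy, the methyl member's by +13.0 kcal/mol; the gap, the methyl member's barrier less the 4-acetylphenyl member's, stays at +1.6 kcal/mol: unchanged to the tenth.

Among 562 counted pairs that 457 reactions of the class form, the sizes of the moves have these medians: 13.5 kcal/mol for a barrier, 0.4 kcal/mol for a gap; for eight of ten gaps the move is 0.7 kcal/mol or less; the order that is called in electronic energy, in 276 pairs, stands in free energy in 221, is turned round in none and is too close to call in 55; this pair is among those counted.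

Turning to a further pair of the class, the estimate of the gap in free energy is the gap in electronic energy, to within 0.7 kcal/mol in eight cases of ten; the barriers themselves move at least twice as far: 13.5 kcal/mol in the median against 0.4 kcal/mol; these numbers are on the change of the kind of energy alone, not on how true the harmonic treatment is.

Here the gap moves by 0.0 kcal/mol, which is within the allowance of 0.7 kcal/mol; the pair's order holds: the 4-acetylphenyl member has the lower barrier in electronic energy and in free energy.

How often such an estimate holds was counted on some computed cases of the class; for further cases it may hold less often.

Oxidised sulfur needs a larger basis than def2-SVP. B3LYP-D3(BJ)/def2-SVP puts the electronic barriers too low: on the same geometries ωB97M-V/def2-TZVP gives 23.4 kcal/mol for the 4-acetylphenyl member and 23.6 kcal/mol for the methyl member. By those values the two barriers are too close to rank. In free energy, by the same corrections as above, they become 36.4 kcal/mol for the 4-acetylphenyl member and 36.6 kcal/mol for the methyl member, so there the two barriers are too close to rank.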